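`COC[C:9](=[C:3]=[O:4])[C:5](C)=[O:8].C[C:1]#[CH:2]>>COC[c:9]1[c:3](=[O:4])[cH:2][c:1](C)[o:8][c:5]1C`

`C[C:5](=[O:8])[C:9](c1cccnc1)=[C:3]=[O:4].C[C:1]#[CH:2]>>C[c:5]1[o:8][c:1](C)[cH:2][c:3](=[O:4])[c:9]1-c1cccnc1`

Each of the two reactions drawn here, read from left to right, is a [4+2] cycloaddition of an alpha-oxoketene with an alkyne to a 4H-pyran-4-one.

The single change between the two structures is the group on C9: the methoxymethyl member carries a methoxymethyl group there, the 3-pyridyl member a 3-pyridyl group, and the rest of the two reactions is the same. In both members, one partner is a ketene whose carbon C3 bears the oxygen O4 and is doubly bonded to C9. C9 also holds an acetyl group, with carbonyl carbon C5 and carbonyl oxygen O8. The other partner is propyne, with its methyl group on C1 and its hydrogen on C2. Two bonds form: O8-C1 joins the acetyl oxygen to the methyl-bearing alkyne carbon, and C3-C2 joins the ketene carbon to the alkyne carbon that bears hydrogen. No pair of atoms bonded in the reactants comes apart. As drawn, O8-C5 drops to a single bond, C9-C3 drops to a single bond, C5-C9 rises to a double bond, and the triple bond C1-C2 becomes a double bond. C9 takes part in neither new bond. It is bonded directly to C3, an end of C3-C2, which places the changed group on the atom next to one that gains a bond. The product of each reaction holds a six-membered ring of five carbons and one oxygen. Each of the two carbons flanking the ring oxygen bears a methyl group, one ring carbon bears a hydrogen, and the changed group stands on the ring carbon between a methyl-bearing carbon and the carbonyl carbon.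

No structure is optimised anew for either level: the geometries are those of B3LYP-D3(BJ)/def2-SVP; the barriers are given in electronic energy, in the gas phase; gaps of 1.0 kcal/mol or less are left uncalled; a barrier means, for both members, the height above the separated molecules.

At B3LYP/def2-SVP one finds a barrier of 19.4 kcal/mol for the methoxymethyl member and of 20.7 kcal/mol for the 3-pyridyl member; the methoxymethyl member's is the lower by 1.3 kcal/mol.

At B3LYP-D3(BJ)/def2-SVP, the methoxymethyl member has a barrier of 13.4 kcal/mol and the 3-pyridyl member one of 14.4 kcal/mol; at 1.0 kcal/mol apart the two are too close to call.

Set against B3LYP/def2-SVP, B3LYP-D3(BJ)/def2-SVP moves the methoxymethyl member's barrier by -6.0 kcal/mol and the 3-pyridyl member's by -6.3 kcal/mol; the gap between the two, counted as the 3-pyridyl member's barrier less the methoxymethyl member's, changes from +1.3 kcal/mol to +1.0 kcal/mol, by 0.3 kcal/mol.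

For the 299 pairs counted in this class, which 216 reactions make up, the same change of level moves a barrier by 5.7 kcal/mol in the median and a pair's gap by 0.3 kcal/mol, sizes without sign; eight of ten gaps move by 0.6 kcal/mol or less; of the 177 pairs whose gap is called at B3LYP/def2-SVP, the order at B3LYP-D3(BJ)/def2-SVP is the same in 172, the reverse in none and too close to call in 5; the count takes in this pair too.

When a further pair of the class is taken up, carry the gap over from B3LYP/def2-SVP to B3LYP-D3(BJ)/def2-SVP unchanged and allow 0.6 kcal/mol, which covers eight cases of ten; the barriers themselves move at least twice as far: 5.7 kcal/mol in the median against 0.3 kcal/mol; these numbers leave aside how near either level comes to the truth.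

For this pair the gap's move is 0.3 kcal/mol: within the 0.6 kcal/mol that covers eight cases of ten; the pair's order, called at B3LYP/def2-SVP, comes too close to call at B3LYP-D3(BJ)/def2-SVP.

How often such an estimate holds was counted on some computed cases of the class; for further cases it may hold less often.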